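The four-membered ring of `O=[C:6]1[CH:2]=[C:5](c2ncco2)[C@H:1]1Cl` has a substituent or a functional group on three of its four carbons. C6 is the carbonyl carbon, bonded to C2 and to C1. C2 bears one hydrogen and stands in a double bond to C5. C5 carries the oxazole ring, attached through the ring carbon that lies between oxygen and nitrogen. C1 is the one saturated carbon of the four-membered ring, and it bears a chlorine and a hydrogen.

What becomes of this ring? The step as drawn is `O=[C:6]1[CH:2]=[C:5](c2ncco2)[C@H:1]1Cl>>O=[C:6]=[CH:2]/[C:5](c1ncco1)=[CH:1]\Cl`. The step drawn here, read from left to right, is an electrocyclic ring opening of a cyclobutenone to a vinylketene.

Which bonds have to change? C6-C1 breaks, and this is the one bond that is lost outright. C2-C5 drops to a single bond. C5-C1 rises to a double bond. C6-C2 rises to a double bond, and with the oxygen on C6 this makes the ketene unit of the open chain. The chlorine stays on C1, and the oxazole ring stays on C5.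

How would such a step run, judged from the drawings alone? The forecaster reasoned that the opening would be one concerted electrocyclic event. It reasoned that the two ring ends would turn in the same sense as C6-C1 lengthened, and that a single transition state would be passed with no intermediate.

How high should the climb be? The forecaster mistakenly thought the chlorine on C1 would rotate outward and feed a lone pair into the breaking bond, though the drawn product, with the chlorine cis to C2, requires it to rotate inward. On that mistaken premise, the chlorine should lower the barrier below that of an unsubstituted ring. The oxazole ring on C5 should conjugate with the emerging chain and ease the transition state further.

Where should the top lie? The forecaster argued that the ketene should cost energy, while the opened ring and the new conjugation should return it. It concluded that the overall change would be roughly balanced, and that the transition state would lie near the middle of the path.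

What happens along the path itself? Barriers are counted from the minimum at the reactant end of the path; unless something else is named they are given in electronic energy, in the gas phase, at B3LYP-D3(BJ)/def2-SVP. The charges are IAO charges and the bond orders are of Wiberg's kind, in the IAO basis. The link to watch is C6-C1, the ring bond between the carbonyl carbon and the carbon with the chlorine. On the way up, at 25% of the stretch of the path in which the bonds change the electronic energy at B3LYP-D3(BJ)/def2-SVP in the gas phase is 21.6 kcal/mol above the minimum at the reactant end of the path, with C6-C1 at 1.87 Å (bond order 0.71).

Where is the top of the climb? The transition state lies at 56% of the stretch of the path in which the bonds change. That saddle point carries a barrier of 31.4 kcal/mol in electronic energy above the minimum at the reactant end of the path at B3LYP-D3(BJ)/def2-SVP in the gas phase. The same saddle point carries a barrier of 34.4 kcal/mol in electronic energy above the minimum at the reactant end of the path at ωB97M-V/def2-TZVP//B3LYP-D3(BJ)/def2-SVP in the gas phase. For the height of the climb, the blind forecast of 26.0 kcal/mol for the barrier in electronic energy above the minimum at the reactant end of the path at B3LYP-D3(BJ)/def2-SVP in the gas phase lies 5.4 kcal/mol under the calculated value.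

How far has the ring bond come by then? C6-C1 is half changed at 49% of the stretch of the path in which the bonds change. The blind forecast that the transition state would be central holds: judged by how far the bond changes have come, the transition state is central.

How many stages does the path have? Turning to its shape: the forecast that the path would run in one stage holds: the path runs in one stage.

What is left to see past the top? The place to look is again the gap between the two carbons of the ring bond. At 94% of the stretch of the path in which the bonds change the electronic energy at B3LYP-D3(BJ)/def2-SVP in the gas phase is 20.8 kcal/mol above the minimum at the reactant end of the path, with C6-C1 at 2.49 Å (bond order 0.12). At 94% of that stretch the path is not yet at its end: the energy there lies 26.8 kcal/mol above the minimum at the product end of the path. The calculation gives a reaction energy in electronic energy between the minima at the two ends of the path at B3LYP-D3(BJ)/def2-SVP in the gas phase that comes to -6.0 kcal/mol. At this level the step runs further downhill than the roughly balanced change that was forecast.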